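Take this step and read it with me from left to right: `CC(=O)c1ccc([C:3](=O)[O:5]/[CH:9]=[N:6]/C)cc1>>CC(=O)c1ccc([C:3](=O)[N:6](C)[CH:9]=[O:5])cc1`. At first sight, the forecaster thought that N6 would swing its lone pair onto C3 and that O5 would let go of C3. As drawn, from left to right, this step is a Mumm rearrangement.

What can you read off the drawing yourself? On the left, C3 carries a doubly bonded oxygen and a benzene ring, and an acetyl group on that ring stands para to C3. O5 joins C3 to C9, C9 is doubly bonded to N6, and N6 carries a methyl group. On the right, N6 carries C3, C9 and the methyl group, and O5 is doubly bonded to C9, which is now a formyl carbon. So N6-C3 forms and O5-C3 breaks, while C9-O5 rises to a double bond and C9-N6 drops to a single bond.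

What would somebody holding only these structures expect next? The forecaster pictured a closed ring of N6, C9, O5 and C3 at the transition state. It expected C3 to sit between a partly formed bond to nitrogen and a partly broken bond to oxygen. The forecaster argued that such a cyclic arrangement should be costly. It also reasoned that the nitrogen lone pair would be a good nucleophile toward C3. The acetyl group should make C3 more electrophilic and should trim the barrier somewhat. The forecaster judged that the product would be clearly more stable than the reactant. A downhill step of this sort should then place the transition state near the middle of the path. The forecaster expected N6-C3 still to be long at that point, and O5-C3 should be stretched well beyond a normal ester bond without being broken. From all this it guessed one value for the barrier and one length for each of the two bonds.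

Now open the calculation, and begin with the bond that has to go. Your starting point is O5-C3 at 1.40 Å at the reactant end of the path, and the optimised saddle structure has O5-C3 at 1.81 Å at the transition state. The forecast of 1.85 Å for O5-C3 was 0.04 Å too long, which counts as a hit.

What about the new bond? It closes at N6-C3 at 1.42 Å at the product end of the path, and the optimised saddle structure has N6-C3 at 1.90 Å at the transition state. The forecast of 1.95 Å for N6-C3 was 0.05 Å too long, which counts as a hit.

How high is the climb, then? Unless something else is named, an energy here is an electronic energy at ωB97M-V/def2-TZVP on geometries from B3LYP-D3(BJ)/def2-SVP in the gas phase, and a barrier is counted from the reactant at its lowest located minimum. For the overall energy of the step, the calculation reports a -17.8 kcal/mol reaction energy in electronic energy between the separate, relaxed molecules of the two sides at ωB97M-V/def2-TZVP//B3LYP-D3(BJ)/def2-SVP in the gas phase. The climb itself comes out as a barrier of 24.1 kcal/mol in electronic energy above the reactant at its lowest located minimum at ωB97M-V/def2-TZVP//B3LYP-D3(BJ)/def2-SVP in the gas phase. The blind forecast of 31.0 kcal/mol for the barrier in electronic energy above the reactant at its lowest located minimum at ωB97M-V/def2-TZVP//B3LYP-D3(BJ)/def2-SVP in the gas phase was 6.9 kcal/mol too high.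

Where on the path does the saddle point lie? You need the bond orders for that. By bond order is meant the Wiberg bond order in the IAO basis, by charge the IAO charge, at B3LYP-D3(BJ)/def2-SVP. The two bonds at C3 show a bond order of 0.42 for N6-C3 at the transition state and a bond order of 0.45 for O5-C3. The two bonds at C9 show a bond order of 1.33 for C9-O5 and a bond order of 1.60 for C9-N6. And how far have the bonds at C3 come? N6-C3 has covered 40% of the way to its product bond order, and O5-C3 has covered 51% of the way to its product bond order. The two forming and breaking bonds have made 45% of their change in bond order on average. The blind forecast that the transition state would be central holds: the transition state is central.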